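`C[c:5]1[n:7][s:2][c:4](=O)[o:6]1`

What happens to the barrier when the methyl group on C5 of this ring is replaced by a 4-chlorophenyl group?

Begin with the drawings, and look at what sits where. The methyl member is `C[c:5]1[n:7][s:2][c:4](=O)[o:6]1` and the 4-chlorophenyl member is `O=[c:4]1[o:6][c:5](-c2ccc(Cl)cc2)[n:7][s:2]1`. Each molecule is a five-membered ring. Going round it we meet S2, C4, O6, C5 and N7, and C4 carries a carbonyl oxygen. The varied group stands directly on C5, an atom that has a bond to break, and N7 is the ring neighbour of C5.

For the methyl member the reaction is drawn as `C[c:5]1[n:7][s:2][c:4](=O)[o:6]1>>C[C:5]#[N+:7][S-:2].O=[C:4]=[O:6]`. C5-O6 breaks and S2-C4 breaks. The ring opens into carbon dioxide and a chain in which C5 is triple-bonded to N7, with S2 at its end.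

From the structures alone, what could a chemist say? The forecaster reasoned that an aryl group on C5 would spread the positive character developing there. It argued that a methyl group could stabilize the emerging dipole less effectively. The forecaster expected the 4-chlorophenyl member to have the lower barrier and put a size on the gap.

The level is ωB97M-V/def2-TZVP//B3LYP-D3(BJ)/def2-SVP in the gas phase and the energies are given in electronic energy, unless something else is named; a barrier is counted from the reactant at its lowest located minimum. On the order of the two members, the blind forecast that the 4-chlorophenyl member would have the lower barrier does not hold: the barrier in electronic energy above the reactant at its lowest located minimum at ωB97M-V/def2-TZVP//B3LYP-D3(BJ)/def2-SVP in the gas phase for the 4-chlorophenyl member, 42.0 kcal/mol, is higher than that for the methyl member, 40.1 kcal/mol. The blind forecast of 2.0 kcal/mol for the gap by which the 4-chlorophenyl member would lie below the other, both barriers taken in electronic energy above the reactant at its lowest located minimum at ωB97M-V/def2-TZVP//B3LYP-D3(BJ)/def2-SVP in the gas phase, came out 3.9 kcal/mol too large. The change of group on C5 comes to this: the barrier in electronic energy above the reactant at its lowest located minimum at ωB97M-V/def2-TZVP//B3LYP-D3(BJ)/def2-SVP in the gas phase of the methyl member lies 1.9 kcal/mol below that of the 4-chlorophenyl member.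

Now look at each transition state. The bond orders are of Wiberg's kind, in the IAO basis, at B3LYP-D3(BJ)/def2-SVP. The varied group stands on C5. The bond to ask about next is C5-O6, then S2-C4. At the transition state of the methyl member, S2-C4 is less advanced than C5-O6. For the other member, C5-O6 is further along than S2-C4 at the transition state of the 4-chlorophenyl member. Set side by side, the two members are about the same in the mean share of their change in bond order that the two breaking bonds have made, the share of its change in bond order that C5-O6 has made, the share of its change in bond order that S2-C4 has made and the synchronicity, all at the transition state. As for the place on the path, the transition state is late in both members.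

The step ends at the separate fragments, and the reaction energy in electronic energy between the separate, relaxed molecules of the two sides at ωB97M-V/def2-TZVP//B3LYP-D3(BJ)/def2-SVP in the gas phase for the 4-chlorophenyl member, 22.3 kcal/mol, and that for the methyl member, 21.6 kcal/mol, are about the same. A second pair of barriers stands beside the first: the barrier in electronic energy above the reactant at its lowest located minimum at B3LYP-D3(BJ)/def2-SVP in the gas phase for the 4-chlorophenyl member, 34.2 kcal/mol, and that for the methyl member, 33.5 kcal/mol, are about the same.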